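Question: in the step below, what stands on each side, which bonds are new and which are gone, between which labelled atoms, and where does the step stand in its class?

As drawn in `COC(=O)[N-:6]/[N+:1](C)=[N:8]/C.CC(=O)O[CH:4]=[CH2:3]>>COC(=O)[N:6]1[N:1](C)[N:8](C)[C@@H:4](OC(C)=O)[CH2:3]1`, N6 carries a methoxycarbonyl group, N1 and N8 carry one methyl group each, C4 carries an acetoxy group through its oxygen along with one hydrogen, and C3 is a methylene end. As drawn, from left to right, this step is a 1,3-dipolar cycloaddition of an azimine to an alkene.

The first molecule on the left is the azimine, an open chain of three nitrogens running N6, N1, N8. Its middle atom N1 bears a formal positive charge, its end atom N6 bears a formal negative charge, and its other end atom N8 bears no formal charge. A double bond joins N1 to N8, and a single bond joins N1 to N6. The second molecule on the left is vinyl acetate, with a double bond between C4 and C3. The right side holds one molecule, a ring of five atoms, three nitrogens and two carbons, with no formal charge on any atom. Two bonds form. N8-C4 is a new bond between the methyl-bearing nitrogen and the acetoxy-bearing carbon, and N6-C3 is a new bond between the nitrogen with the methoxycarbonyl group and the methylene carbon. N8-N1 drops to a single bond, and C4-C3 drops to a single bond. No bond breaks in the drawing, and no atom leaves either molecule. In the product, C4 is a stereocentre, drawn with one defined configuration.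

The geometries come from B3LYP-D3(BJ)/def2-SVP and stay the same at both levels; the energies are electronic, in the gas phase; each reaction energy is taken between the separate, relaxed molecules of the two sides. This step's reaction energy reads -47.3 kcal/mol at M06-2X/def2-TZVP and -48.5 kcal/mol at ωB97M-V/def2-TZVP; the shift is -1.2 kcal/mol. Over 232 counted steps of this class, the shift has its median at -2.1 kcal/mol; -2.6 kcal/mol to -1.2 kcal/mol holds eight of ten; among those counted, this step lies at the upper end of that span. Given a further step of the class, the reaction energy at ωB97M-V/def2-TZVP is estimated as the one at M06-2X/def2-TZVP less 2.1 kcal/mol, allowing 0.9 kcal/mol, that span's farthest reach from its median; it is the shift's spread that the margin measures: how near either level comes to the true value is another matter. This step by the rule: -47.3 kcal/mol less 2.1 kcal/mol comes to -49.4 kcal/mol; the value computed at ωB97M-V/def2-TZVP is -48.5 kcal/mol; the difference, 0.9 kcal/mol, is inside the margin.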